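Four bonds change in `C[C:5]1=[C:7](C)[C@@H:4](Cl)[C:2]1=O>>C[C:5](/[C:7](C)=[CH:4]/Cl)=[C:2]=O`. C2-C4 breaks, and the four-membered ring opens there. C2-C5 rises to a double bond. C7-C4 rises to a double bond as well, and C5-C7 drops to a single bond. C2 keeps its oxygen and ends up doubly bonded on both sides. C4 keeps its chlorine and its hydrogen, and C5 and C7 each keep a methyl group.

The step drawn here, read from left to right, is an electrocyclic ring opening of a cyclobutenone to a vinylketene.

Between the two structures lies a saddle point, and it was located, with the minima on both sides, at B3LYP-D3(BJ)/def2-SVP. Two further levels, B3LYP/6-31G(d) and M06-2X/6-311+G(d,p), enter as single points on those optimised geometries. Three questions stay open. What does moving from the geometry's own level to each of the two others do to the barrier? How high is the barrier at each of the three? And what reaction energy does each level assign to the opening of the ring?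

Unless something else is named, an energy here is an electronic energy at B3LYP-D3(BJ)/def2-SVP in the gas phase, and a barrier is counted from the reactant at its lowest located minimum. Take the shifts ahead of the barriers themselves, in the order just named. In the calculation, going from B3LYP-D3(BJ)/def2-SVP to B3LYP/6-31G(d)//B3LYP-D3(BJ)/def2-SVP, in electronic energy in the gas phase, raises the barrier, counted from the reactant at its lowest located minimum, by 1.3 kcal/mol. Turning to the second single point, going from B3LYP-D3(BJ)/def2-SVP to M06-2X/6-311+G(d,p)//B3LYP-D3(BJ)/def2-SVP, in electronic energy in the gas phase, raises the barrier, counted from the reactant at its lowest located minimum, by 3.0 kcal/mol.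

Now the barriers, in the same order, with the geometry's own level in front. The opening of the ring faces a barrier in electronic energy above the reactant at its lowest located minimum at B3LYP-D3(BJ)/def2-SVP in the gas phase that comes to 25.4 kcal/mol. The first single point yields a barrier in electronic energy above the reactant at its lowest located minimum at B3LYP/6-31G(d)//B3LYP-D3(BJ)/def2-SVP in the gas phase that comes to 26.7 kcal/mol. The second single point yields a barrier in electronic energy above the reactant at its lowest located minimum at M06-2X/6-311+G(d,p)//B3LYP-D3(BJ)/def2-SVP in the gas phase that comes to 28.4 kcal/mol.

What separates the two minima? Between the cyclobutenone and the vinylketene, the calculation places a 3.1 kcal/mol reaction energy in electronic energy between the separate, relaxed molecules of the two sides at B3LYP-D3(BJ)/def2-SVP in the gas phase. The first single point has a 5.9 kcal/mol reaction energy in electronic energy between the separate, relaxed molecules of the two sides at B3LYP/6-31G(d)//B3LYP-D3(BJ)/def2-SVP in the gas phase. Last comes a 3.7 kcal/mol reaction energy in electronic energy between the separate, relaxed molecules of the two sides at M06-2X/6-311+G(d,p)//B3LYP-D3(BJ)/def2-SVP in the gas phase.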